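Student: In `CC[NH:6][O:3][CH2:9]O>>CC[N@H+:6]([O-:3])[CH2:9]O`, what has to happen to the bonds, and how high is the hill?

Tutor: Read the drawing of `CC[NH:6][O:3][CH2:9]O` before anything else. N6 carries an ethyl group and one hydrogen, and it is bonded to O3. O3 is bonded to C9, a methylene carbon that also bears a hydroxyl group. In `CC[N@H+:6]([O-:3])[CH2:9]O` the same carbon sits on nitrogen. N6 now has four substituents and a formal positive charge, and O3 is bonded to N6 alone and has a formal negative charge. Two bonds differ between the drawings. C9-N6 forms. C9-O3 breaks. The nitrogen-oxygen bond is drawn on both sides, so the three reacting atoms make a three-membered ring at the saddle point.

What would one guess from the structures alone? A forecaster who saw no number of the calculation reasoned that the migrating carbon would take on cation character, because it should leave oxygen before it is bound to nitrogen. The forecaster thought that the hydroxyl group on the carbon could donate into it and lower the cost. It reasoned that the ethyl group would make the nitrogen a better nucleophile. Against this, the forecaster argued that a product with separated charges and no solvent around it should lie well above the reactant, so the transition state should be product-like and the barrier high. On those grounds both partial bonds were expected to be long. The breaking of the carbon-oxygen bond was expected to be slightly further along in bond order than the making of the carbon-nitrogen bond.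

Now the picture at the saddle point. The calculation gives lengths of 1.89 Å for C9-N6 and 1.94 Å for C9-O3 at the transition state. For the forming bond, the forecast of 1.98 Å for C9-N6 came out 0.09 Å too long, which counts as a hit. For the breaking bond, the forecast of 1.96 Å for C9-O3 came out 0.02 Å too long, which counts as a hit.

A length says how stretched a bond is, and a bond order says how much of it is there. A word on what these quantities mean: the bond orders are of Wiberg's kind, in the IAO basis and the charges are IAO charges, at B3LYP-D3(BJ)/def2-SVP on the data set's geometries. The calculation gives a C9-N6 bond order of 0.42 at the transition state and a C9-O3 bond order of 0.37. On how far each has come: C9-N6 has made 47% of its change in bond order, and C9-O3 has made 67% of its change in bond order. On which bond is further along: the blind forecast that C9-O3 would be further along than C9-N6 at the transition state holds: C9-O3 is further along than C9-N6 at the transition state. Where does the saddle point stand between the two sides? By the calculation, the two forming and breaking bonds have made 57% of their change in bond order on average at the transition state, and the saddle point is central.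

Does the carbon look like a cation there? The calculation gives a charge of 0.16 e on C9 at the transition state, a charge of -0.13 e on N6 and a charge of -0.61 e on O3.

That leaves the energies, and they need a convention: what follows is electronic energy at B3LYP-D3/TZVP in the gas phase wherever nothing else is named, with each barrier counted from the reactant as the data set optimised it on its own. The energies are the RGD1 data set's own, at B3LYP-D3/TZVP; the set assigned the saddle point to this reaction with a trained classifier and reports no path followed from it at a DFT level; bond orders and charges are ours, at B3LYP-D3(BJ)/def2-SVP on the data set's geometries. For the forward step the calculation gives a 69.7 kcal/mol barrier in electronic energy at B3LYP-D3/TZVP in the gas phase (above the reactant as the data set optimised it on its own). On the height of the barrier: the blind forecast of 43.0 kcal/mol for the barrier in electronic energy at B3LYP-D3/TZVP in the gas phase (above the reactant as the data set optimised it on its own) came out 26.7 kcal/mol too low. Comparing the two sides, the calculation gives a reaction energy of 11.3 kcal/mol in electronic energy at B3LYP-D3/TZVP in the gas phase (between the molecules of the two sides, each as the data set optimised it on its own). For the way back, the calculation gives a 58.4 kcal/mol reverse barrier in electronic energy at B3LYP-D3/TZVP in the gas phase (above the product as the data set optimised it on its own).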